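Looking at the two structures on the board, the forecaster thought at once of a cycloaddition in which the four-carbon unit of the ring adds across the triple bond. Let us fix the names before we go on: partner A is `O=c1o[cH:4][cH:6][cH:5][c:1]1F`, which bears C1, C4, C5 and C6, and partner B is `[CH:9]#[C:2][Si](C)(C)C`, which bears C2 and C9. As drawn, C1 carries the fluorine and sits next to the carbonyl carbon. C4 carries a hydrogen and sits next to the ring oxygen. On the alkyne, C2 carries the trimethylsilyl group and C9 carries a hydrogen. In the product C1-C2 is a new bond and C4-C9 is a new bond, and the lactone unit becomes a bridge across the new ring.

What did the forecaster make of the climb? The forecaster reasoned that an alkyne with only a silyl substituent should be a weakly activated partner. It reasoned further that the ring would have to give up some stabilization of its own on the way. The forecaster also assumed a cost for organizing two molecules into a tight cyclic arrangement, so it expected a barrier above that of an activated cycloaddition.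

On the two new bonds, the forecaster argued that joining the fluorine-bearing carbon to the silyl-bearing carbon should be the more demanding contact, since a quaternary centre would be built there. It therefore expected that contact to be the longer one at the saddle point. The forecaster thought the two hydrogen-bearing ends would meet more readily, and it expected the shorter distance there. The forecaster judged both distances to be beyond bond lengths yet inside van der Waals contact, so it guessed a central transition state.

Now we turn to the geometry that the calculation delivers. We begin with the fluorine-bearing end, where the optimised saddle point has C1-C2 measuring 2.43 Å at the transition state. The forecast of 2.45 Å for C1-C2 was 0.02 Å too long, which counts as a hit. At the other end of the four-carbon unit we find C4-C9 measuring 2.06 Å. For this contact, the forecast of 2.15 Å for C4-C9 was 0.09 Å too long, which counts as a hit. For scale, the finished lactone has C1-C2 measuring 1.53 Å at the product end of the path and C4-C9 measuring 1.52 Å.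

Distances are one yardstick; bond orders are another, and we need a convention for them: bond orders are Wiberg bond orders in the IAO basis and charges are IAO charges, at B3LYP-D3(BJ)/def2-SVP. On that scale, C1-C2 has covered 26% of the way to its product bond order at the transition state, and C4-C9 has covered 42% of the way to its product bond order. The alkyne itself shows a C2-C9 bond order of 2.45. We can write the mean on the board as well: on average the two forming bonds stand at 34% of their change in bond order. As to where the saddle point lies between the two ends, the blind forecast that the transition state would be central does not hold: the saddle point is early.

That leaves the energies, and here too we state the convention once: energies are given in free energy (low modes after Grimme, 1 M) at PBE0-D3(BJ)/def2-TZVP//B3LYP-D3(BJ)/def2-SVP in the gas phase, unless something else is named, and a barrier is counted from the complex of the two partners. Before the free energy, let us see what it costs to bend each molecule into its saddle-point shape. In the decomposition, the 20.1 kcal/mol of electronic energy to distort partner A, the 12.3 kcal/mol of electronic energy to distort partner B and the electronic interaction energy of -19.7 kcal/mol between them add up to the barrier of 12.7 kcal/mol in electronic energy above the separated molecules at B3LYP-D3(BJ)/def2-SVP in the gas phase. The far side of the path comes with a -29.2 kcal/mol reaction energy in free energy (low modes after Grimme, 1 M) between the minima at the two ends of the path at PBE0-D3(BJ)/def2-TZVP//B3LYP-D3(BJ)/def2-SVP in the gas phase. And the climb itself, the number we have been heading for, comes out as a 21.2 kcal/mol barrier in free energy (low modes after Grimme, 1 M) above the complex of the two partners at PBE0-D3(BJ)/def2-TZVP//B3LYP-D3(BJ)/def2-SVP in the gas phase. Against that number, the blind forecast of 31.0 kcal/mol for the barrier in free energy (low modes after Grimme, 1 M) above the complex of the two partners at PBE0-D3(BJ)/def2-TZVP//B3LYP-D3(BJ)/def2-SVP in the gas phase was 9.8 kcal/mol too high.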